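`C=C/[CH:7]=[N+:5](\C)[CH2-:6].C/[CH:3]=[CH:4]\C(F)(F)F`

Student: If the group on C4 is changed from trifluoromethoxy to trifluoromethyl, what happens to the barrier and to the transition state of this ring closure?

Tutor: Let us start with the drawing. The trifluoromethyl member runs as `C=C/[CH:7]=[N+:5](\C)[CH2-:6].C/[CH:3]=[CH:4]\C(F)(F)F>>C=C[C@@H:7]1[N:5](C)[CH2:6][C@H:3](C)[C@@H:4]1C(F)(F)F`. The trifluoromethoxy member is the same reaction with the alkene `C/C=C\OC(F)(F)F` in place of `C/C=C\C(F)(F)F`. The other molecule, `C=C/[CH:7]=[N+:5](/[CH2-:6])C`, is common to both: C7, N5 and C6 stand in a row, with the formal plus charge on N5 and the formal minus charge on C6.

Two bonds form, C7-C4 and C6-C3, and the atoms N5, C6, C3, C4 and C7 close a ring of five atoms. C4-C3 drops to a single bond, and so does C7-N5. The varied group stands directly on C4, an atom that gains a bond. In one member C4 carries the carbon of the group, and in the other it carries an oxygen that links to that carbon. C3 keeps its methyl group in both.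

That leaves several open questions. How high is each barrier? How far have the new bonds come at each transition state, and how evenly? What charge sits on the two alkene carbons?

A word on the energies comes next: unless the sentence names something else, read every energy as electronic energy at ωB97M-V/def2-TZVP on geometries from B3LYP-D3(BJ)/def2-SVP in the gas phase and every barrier as measured from the separated molecules. In the calculation, going from the trifluoromethoxy member to the trifluoromethyl member lowers the barrier in electronic energy above the separated molecules at ωB97M-V/def2-TZVP//B3LYP-D3(BJ)/def2-SVP in the gas phase by 4.3 kcal/mol, from 1.1 kcal/mol to -3.2 kcal/mol.

Now for the two transition states. For what follows, by bond order is meant the Wiberg bond order in the IAO basis, by charge the IAO charge, at B3LYP-D3(BJ)/def2-SVP. Here, the transition state is early in both members.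

Take C7-C4 and C6-C3 as a pair: how far have they come? The mean share of their change in bond order that the two forming bonds have made at the transition state of the trifluoromethoxy member, 27%, is larger than that at the transition state of the trifluoromethyl member, 19%. And how evenly do they change? The synchronicity at the transition state of the trifluoromethoxy member, 0.90, is larger than that at the transition state of the trifluoromethyl member, 0.75.

Where does each path end? With the ring closed, the reaction energy in electronic energy between the separate, relaxed molecules of the two sides at ωB97M-V/def2-TZVP//B3LYP-D3(BJ)/def2-SVP in the gas phase for the trifluoromethoxy member, -68.9 kcal/mol, and that for the trifluoromethyl member, -68.1 kcal/mol, are about the same. A second pair of barriers can stand beside the first: the barrier in electronic energy above the separated molecules at B3LYP-D3(BJ)/def2-SVP in the gas phase for the trifluoromethoxy member, -1.4 kcal/mol, is higher than that for the trifluoromethyl member, -7.2 kcal/mol.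

Now to the charges, beginning at the atom that carries the group, C4. The charge on C4 at the transition state of the trifluoromethoxy member, -0.03 e, is more positive than that at the transition state of the trifluoromethyl member, -0.27 e. Its partner across the alkene bond is C3, the atom that receives the new bond C6-C3. The charge on C3 at the transition state of the trifluoromethyl member, -0.11 e, is more positive than that at the transition state of the trifluoromethoxy member, -0.16 e. The remaining two carbons of the new bonds are C7 and C6. For these, the two members are about the same in the charge on C7 and the charge on C6, all at the transition state.

Which of these charges goes with the barrier in this pair?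

In this pair the lower barrier in electronic energy above the separated molecules at ωB97M-V/def2-TZVP//B3LYP-D3(BJ)/def2-SVP in the gas phase goes with the less negative charge on C3 at the transition state.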